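The methyl member: `C[N:8]=[N+:1]=[N-:7].COC(=O)OC[C:9]#[CH:4]>>COC(=O)OC[c:9]1[n:7][n:1][n:8](C)[cH:4]1`. The vinyl member: `C=C[N:8]=[N+:1]=[N-:7].COC(=O)OC[C:9]#[CH:4]>>C=C[n:8]1[n:1][n:7][c:9](COC(=O)OC)[cH:4]1`. Taken from left to right as drawn, the one reaction is a 1,3-dipolar cycloaddition of an azide to an alkyne and so is the other.

The methyl member carries a methyl group on N8 and the vinyl member carries a vinyl group on N8; that is the one change between the two structures. On the left-hand side of each stands an azide, the chain N8, N1, N7, with a formal plus charge on N1 and a formal minus charge on N7. Beside it stands an alkyne, whose triple bond joins C4, which bears a hydrogen, to C9, which bears a methylene linked through oxygen to a methyl carbonate. On the right-hand side of each stands one molecule, built on a five-membered ring of N8, N1, N7, C9 and C4. That ring has two bonds that the left-hand side lacks, N8-C4 and N7-C9, and these close the ring. Gone are the triple bond between C4 and C9 and the formal charges on N1 and N7; C4 and C9 remain neighbours in the ring. The group that is changed sits directly on N8 on both sides: on the left at the end of the azide chain, on the right on the ring nitrogen that holds the new bond N8-C4.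

Neither kind of energy has structures of its own: structures and harmonic frequencies are those of B3LYP-D3(BJ)/def2-SVP; which member has the lower, that is the more negative, reaction energy is said only for differences above 1.0 kcal/mol; what is compared throughout is the reaction energy at B3LYP-D3(BJ)/def2-SVP in the gas phase; either member's reaction energy is a difference between the separate, relaxed molecules of the two sides: right-hand side less left-hand side; the zero-point-corrected energy of a molecule is its electronic energy together with what its harmonic vibrations hold at absolute zero. For the reaction energy in electronic energy the calculation returns -79.7 kcal/mol for the methyl member and -76.0 kcal/mol for the vinyl member: a difference of 3.7 kcal/mol, and the methyl member lies lower. The methyl member has a reaction energy of -74.4 kcal/mol in the zero-point-corrected energy, the vinyl member one of -71.0 kcal/mol: a difference of 3.4 kcal/mol, and the methyl member lies lower. The difference, the vinyl member's reaction energy less the methyl member's, is itself a reaction energy: that of a formal exchange, the vinyl member's reaction run forwards and the methyl member's run backwards. On going from electronic energy to the zero-point-corrected energy the reaction energy of the methyl member shifts by +5.3 kcal/mol, the one of the vinyl member by +5.0 kcal/mol; the difference reads +3.7 kcal/mol in electronic energy and +3.4 kcal/mol in the zero-point-corrected energy and so changes by 0.3 kcal/mol. In this class, where 420 pairs of 327 reactions are counted, the median sizes are 5.0 kcal/mol for the shift of a reaction energy and 0.1 kcal/mol for the change of a difference; in eight pairs out of ten the change stays at 0.3 kcal/mol or less; 264 pairs can be ranked in electronic energy, and in the zero-point-corrected energy the ranking is unchanged in 255, reversed in none and lost, as too close, in 9; that count includes this pair. If a further pair from the class is to be judged, the difference in electronic energy is kept as the estimate in the zero-point-corrected energy, with 0.3 kcal/mol either way covering eight cases out of ten; the ranking is kept in 255 of 264 ranked pairs; the 0.1 kcal/mol of a difference compares with 5.0 kcal/mol for a reaction energy on its own: at least double; agreement between the two settings is counted; the accuracy of the harmonic treatment is a separate matter. This pair: a change of 0.3 kcal/mol in the difference, within the 0.3 kcal/mol that covers eight pairs in ten; in electronic energy as in the zero-point-corrected energy, the lower reaction energy belongs to the methyl member.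

How often such an estimate holds was counted on some computed cases of the class; for further cases it may hold less often.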